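We start with what stands on the board before anything changes: `C[N:9]([N:8](N)[CH:7](C)N)[CH3:4]>>C[N-:9][N+:8](=[NH2+])[C-:7](C)N.[CH4:4]`. On the left there is one molecule, a chain of three nitrogens hung on a carbon. C7 carries a methyl group, an amino group and the hydrogen H7, and it is bonded to N8. N8 bears an amino group of its own and is bonded to N9, the nitrogen with two methyl groups, one of them C4. On the right, methane has left. C4-H7 forms, C7-H7 breaks and C4-N9 breaks, all in the same step. In the calculation at the product end of the path the product molecules lie side by side in one complex.

Bond by bond, the Wiberg order (IAO basis, at B3LYP-D3(BJ)/def2-SVP) at the reactant end of the path, then at the transition state, then at the product end: C4-H7 0.00, 0.37, 0.98; C7-H7 0.92, 0.57, 0.00; C4-N9 1.02, 0.40, 0.01; C7-N8 0.93, 0.98, 1.41.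

Three of these bonds are made or cut as drawn: the one that ties H7 to the departing methyl carbon, the one that held H7 on C7, and the one that held C4 on N9. Over them, the synchronicity at the transition state is 0.82: it is counted only over the bonds that form or break (C4-H7, C7-H7 and C4-N9), not over those that only change their order, and 1 would mean that all of them have gone through the same share of their change in bond order.

Now we look at the atoms themselves, from C7 along N8 and N9 out to the methyl carbon.

Reactant end of the path, transition state, product end: in that order, the named atoms' IAO charges, at B3LYP-D3(BJ)/def2-SVP, in e: C7 0.11, 0.13, 0.14; H7 0.09, 0.12, 0.12; C4 -0.28, -0.51, -0.55; N9 -0.17, -0.29, -0.46; N8 -0.11, 0.04, 0.18.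

C4 is the methyl carbon that leaves N9 and picks up H7 to become methane. The calculation finds that among the named atoms C4 has become more negative by 0.23 e on the way to the transition state, more than any other. N8 is the middle nitrogen, with C7 on one side, N9 on the other and its amino group on top; in the product it is drawn with a formal positive charge, next to a carbon and a nitrogen each drawn with a negative one. Here among the named atoms N8 has become more positive by 0.15 e on the way to the transition state, more than any other. Along the path from the intact chain to methane beside the remaining fragment, most of the shift in charge on the named atoms is done by the transition state.

What remains is the cost of moving H7 from C7 to C4 while C4 departs from N9: the computed path shows a 78.1 kcal/mol barrier in electronic energy above the minimum at the reactant end of the path at ωB97M-V/def2-TZVP//B3LYP-D3(BJ)/def2-SVP in the gas phase.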